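`C[C:1](C[CH:8]=O)=[C:7](N)N>>C[C@@:1]1([CH:7](N)N)C[C:8]1=O` and `C[C@@H:6]([O:9]O)[C:12](N)(N)[OH:5]>>C[C@H:6]([OH:5])[C:12](N)(N)[O:9]O`: these are the first reaction and the second reaction of the case discussed. Which of the two has the higher barrier, the hydrogen shift that closes a small ring in an amino-substituted alkene aldehyde or the exchange of a hydroxyl and a hydroperoxy group between neighbouring carbons, and does the answer depend on whether the barrier is taken in electronic energy or in free energy?

The reactant of the first reaction, `C[C:1](C[CH:8]=O)=[C:7](N)N`, is an open chain with two functional ends. C1 and C7 are joined by a double bond. C7 bears two amino groups. C1 bears a methyl group and a methylene group, and the methylene group leads on to C8, the carbon of an aldehyde, which holds a doubly bonded oxygen and the hydrogen H8. The molecule is an alkene with both nitrogen substituents on one end and an aldehyde one methylene group away from the other end. Two bonds form and one breaks. C7-H8 forms and C8-H8 breaks: the aldehyde hydrogen moves to the carbon that bears the amino groups. C1-C8 forms, and C7-C1 drops to a single bond. The product, `C[C@@:1]1([CH:7](N)N)C[C:8]1=O`, is a cyclopropanone: a ring of three carbons made of C1, the methylene carbon and C8, with the carbonyl oxygen still on C8. C1 is now a stereocentre with four carbon neighbours: the methyl group, the two ring carbons and C7. C7 has become a diaminomethyl carbon that holds the former H8. New at the end are the small ring and the carbon-hydrogen bond at C7; gone are the aldehyde hydrogen on C8 and the alkene. At the saddle point the reacting atoms C1, C7, H8 and C8 form a ring of four atoms.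

The reactant of the second reaction, `C[C@@H:6]([O:9]O)[C:12](N)(N)[OH:5]`, is a saturated chain of three carbons. C6 bears a methyl group, one hydrogen and a hydroperoxy group, attached through O9. Its neighbour C12 bears two amino groups and a hydroxyl group whose oxygen is O5. Two bonds form and two break. C12-O9 forms and C6-O9 breaks, which takes the hydroperoxy group from C6 to C12. C6-O5 forms and C12-O5 breaks, which takes the hydroxyl group the opposite way. In the product, `C[C@H:6]([OH:5])[C:12](N)(N)[O:9]O`, C6 is a secondary alcohol carbon and C12 holds the hydroperoxy group beside its two amino groups. The oxygen-oxygen bond, the hydrogen on each oxygen and the carbon chain are drawn the same on both sides. C6 is a stereocentre at the start and at the end. At the saddle point the reacting atoms C6, O9, C12 and O5 form a ring of four atoms.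

Side by side, the drawings show several likenesses. Each reaction is an isomerisation. Each has a carbon with two amino groups among its reacting atoms, and each passes a saddle point whose reacting atoms close a ring of four. The drawings show several differences too. The hydrogen shift rebuilds the carbon skeleton, uses up a double bond and ends in a ring; the oxygen exchange keeps its skeleton, is open-chain throughout and merely swaps two substituents. One reactant holds a carbonyl group, the other a peroxide. What the drawings leave open is how any of these features weighs against the rest, and nothing is claimed on that point. Read off the drawings, one or more of the bonds that form or break in the first reaction end at a hydrogen atom, in the second reaction none does; both start from one molecule and end as one.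

The level is ωB97M-V/def2-TZVP on geometries from B3LYP-D3(BJ)/def2-SVP in the gas phase throughout; each barrier is counted from the minimum at the reactant end of the path. A frequency calculation at B3LYP-D3(BJ)/def2-SVP gives the zero-point and thermal terms; the temperature is 298.15 K. From electronic energy to free energy, the first reaction's barrier in kcal/mol reads 66.8 (electronic energy), 63.9 (zero-point energy added), 63.3 (enthalpy), 65.8 (free energy, harmonic, 1 atm), 64.9 (free energy, low modes after Grimme, 1 M). The barrier of the second reaction, kind by kind, in kcal/mol: 66.1 (electronic energy), 63.1 (with zero-point energy), 63.4 (enthalpy), 63.1 (free energy, harmonic, 1 atm), 62.8 (free energy, low modes after Grimme, 1 M). Moving the standard state from 1 atm to 1 M leaves both free-energy barriers as they are: in each reaction one species goes in and one saddle point comes out. What is left of the last step once the standard state is set aside, about -0.9 in the first reaction and about -0.2 kcal/mol in the second, is the low modes' treatment after Grimme.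

For the hydrogen shift and for the oxygen exchange, the calculation finds that zero-point energy shifts the first reaction's barrier by -2.9 and the second's by -3.0 kcal/mol: the two steps are about the same. Each reactant as drawn carries ten bonds to hydrogen atoms, and above 2,500 cm-1 the first reaction has ten modes in the reactant and nine at the saddle point, the second ten and ten; in both the first count equals the number of bonds to hydrogen atoms. Among the bonds to hydrogen, C8-H8 breaks and C7-H8 forms; of the two zero-point steps the modes above 2,500 cm-1 give -3.9 in the first reaction and +0.4 kcal/mol in the second, 4.3 kcal/mol apart, the lower in the first reaction; all other modes together give +1.0 in the first and -3.4 kcal/mol in the second. Set beside other pairs of a hydrogen transfer and an exchange among carbon and oxygen atoms, this pair's two zero-point steps are about the same; in 79 of 100 pairs of this kind the zero-point step is the lower where a hydrogen is among the atoms whose bonds form or break. Hydrogen H8 travels from carbon C8 to carbon C7, and among the 830 reactions from one molecule, where a hydrogen goes from carbon to carbon, the zero-point step has a median of -3.7 and its first and last tenth at -5.2 and -2.7 kcal/mol: the first reaction's, -2.9 kcal/mol, lies between these two tenths. In the oxygen exchange the four atoms C6, O9, C12 and O5 carry the changes, and the second reaction's zero-point step, -3.0 kcal/mol, lies between the first and the last tenth of the 2,894 reactions from one molecule with no hydrogen among the atoms whose bonds form or break, whose changing bonds close a ring of four: median -1.9, first and last tenth -3.3 and -0.8 kcal/mol. Back to the opening question on the ring-closing hydrogen shift and the oxygen exchange: in electronic energy the two barriers lie within 1.0 kcal/mol of each other; in free energy (low modes after Grimme, 1 M) the first reaction's is the higher by 2.1 kcal/mol.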